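`O=[C:2]1[CH2:9][C:8](c2cccc(Cl)c2)=[C:7](Cl)[CH2:5][O:4]1>>O=[C:2]=[O:4].Clc1cccc([C:8](=[CH2:9])[C:7](Cl)=[CH2:5])c1`

`CC(C)C[C:8]1=[C:7](Cl)[CH2:5][O:4][C:2](=O)[CH2:9]1>>CC(C)C[C:8]([C:7](Cl)=[CH2:5])=[CH2:9].O=[C:2]=[O:4]`

The two reactions drawn here belong to one class: read from left to right, each is a retro-hetero-Diels-Alder loss of carbon dioxide from a 3,6-dihydro-2-pyranone to a diene.

Common to both reactions is the ring that opens: six-membered, made of five carbons and one oxygen, closed through an ester group and holding one carbon-carbon double bond. Its atoms run in the order C2, C9, C8, C7, C5, O4. C2 is the carbonyl carbon of the ester and O4 the ester oxygen within the ring; C9 and C5 are methylene carbons; C8 and C7 are the two ends of the double bond, and C7 carries a chlorine in each molecule. In the 3-chlorophenyl member and the isobutyl member alike, two bonds break, C9-C2 and C5-O4, and the drawn reaction marks none as forming. C9-C8 rises to a double bond, C7-C5 rises to a double bond, O4-C2 rises to a double bond, and C8-C7 drops to a single bond. The one group that is changed stands on C8: a 3-chlorophenyl ring, joined through a ring carbon, in the 3-chlorophenyl member, and an isobutyl group, joined through its methylene carbon, in the isobutyl member. C8 is at neither end of a bond that breaks; it stands next to C9, and its two ring bonds change order. Each reaction gives carbon dioxide, built from C2, its carbonyl oxygen and O4, and an open diene with the chain C5, C7, C8, C9, chlorine on C7 and the changed group on C8.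

Each structure is optimised at B3LYP-D3(BJ)/def2-SVP, and the harmonic frequencies are computed on it at the same level; the level B3LYP-D3(BJ)/def2-SVP and the gas phase apply to every barrier here; at 1.0 kcal/mol or less a gap counts as too close to call; both members' barriers are counted from the reactant at its lowest located minimum; 298.15 K and 1 atm, ideal gas, are the conditions of the free energies.

In electronic energy the barrier is 39.4 kcal/mol for the 3-chlorophenyl member and 41.3 kcal/mol for the isobutyl member: the two lie 1.9 kcal/mol apart, and the 3-chlorophenyl member has the lower barrier.

In free energy, the 3-chlorophenyl member has a barrier of 37.4 kcal/mol and the isobutyl member one of 39.1 kcal/mol; the gap is 1.7 kcal/mol, and the lower barrier is the 3-chlorophenyl member's.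

From electronic energy to free energy the 3-chlorophenyl member's barrier moves by -2.0 kcal/mol and the isobutyl member's by -2.2 kcal/mol; the gap between the two, counted as the isobutyl member's barrier less the 3-chlorophenyl member's, changes from +1.9 kcal/mol to +1.7 kcal/mol, by 0.2 kcal/mol.

Across 387 counted pairs of 306 reactions in this class, 2.1 kcal/mol is the median size of a barrier's move and 0.5 kcal/mol that of a gap's; eight of ten gaps move by 1.1 kcal/mol or less; where the gap is called in electronic energy, in 267 pairs, the order holds in free energy in 242, turns in 1 and is too close to call in 24; this pair is among those counted.

With a further pair of the class in view, the gap in free energy is usually found within 1.1 kcal/mol of the gap in electronic energy; the barriers themselves move at least twice as far: 2.1 kcal/mol in the median against 0.5 kcal/mol; these numbers are on the change of the kind of energy alone, not on how true the harmonic treatment is.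

The gap of this pair moves by 0.2 kcal/mol, which lies within the 1.1 kcal/mol that covers eight cases of ten; the 3-chlorophenyl member has the lower barrier in electronic energy and in free energy alike: the order holds.

How often such an estimate holds was counted on some computed cases of the class; for further cases it may hold less often.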